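`O=[N+]([O-])c1ccc([C:4]#[N+:9][CH2-:3])cc1.c1cc([C:7]#[CH:2])co1>>O=[N+]([O-])c1ccc([C:4]2=[N:9][CH2:3][CH:2]=[C:7]2c2ccoc2)cc1`

`O=[N+]([O-])c1ccc([C:4]#[N+:9][CH2-:3])cc1.c1coc([C:7]#[CH:2])c1>>O=[N+]([O-])c1ccc([C:4]2=[N:9][CH2:3][CH:2]=[C:7]2c2ccco2)cc1`

Read from left to right, both reactions drawn here are of one class: each is a 1,3-dipolar cycloaddition of a nitrile ylide to an alkyne.

One change separates the two drawings: which ring carbon of the furyl group is bonded to C7. In the 3-furyl member that carbon is one atom removed from the ring oxygen, so the oxygen lies three bonds from C7. In the 2-furyl member that carbon is bonded directly to the ring oxygen, so the oxygen lies two bonds from C7. Note for later: the furyl group stands right on C7, an atom that gains a bond in the reaction.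

Everything else is common to both members. The nitrile ylide is the same molecule in each: C3 is a methylene end with the formal negative charge, N9 is bonded to it and has the formal positive charge, and C4 is triply bonded to N9. C4 also carries a benzene ring with a nitro group para to it. The other molecule is a terminal alkyne, with a hydrogen on C2, the furyl group on C7, and a triple bond C7-C2.

Two bonds form, C4-C7 and C3-C2, and the drawing has none breaking. C7-C2 is drawn as a double bond in the product, and the carbon-nitrogen triple bond is drawn double there too.

Each product holds a new five-membered ring with one nitrogen in it. Going round, the ring runs C4, N9, C3, C2, C7, with C3 now a methylene carbon in the ring and C2 keeping its one hydrogen. The para-nitrophenyl group is on C4 and the furyl group is on C7, and the formal charges on N9 and C3 are gone.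

Electronic energy and the level B3LYP-D3(BJ)/def2-SVP apply to every barrier here; which barrier is the lower is said only for gaps over 1.0 kcal/mol; the geometries come from the gas phase for both media; either member's barrier starts from the separated molecules.

The 3-furyl member's barrier stands at 3.2 kcal/mol and the 2-furyl member's at 2.1 kcal/mol in the gas phase; the 2-furyl member's is the lower by 1.1 kcal/mol.

The 3-furyl member comes to a barrier of 4.0 kcal/mol in a conductor-like polarizable continuum model of toluene, the 2-furyl member to one of 3.0 kcal/mol; with 1.0 kcal/mol between the two, the barriers are too close to call.

The 3-furyl member's barrier moves by +0.8 kcal/mol from the gas phase to the conductor-like model of toluene, the 2-furyl member's by +0.9 kcal/mol; the 2-furyl member's barrier less the 3-furyl member's makes a gap of -1.1 kcal/mol before the change and of -1.0 kcal/mol after, a move of 0.1 kcal/mol.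

Taking the counted pairs of the class together, 136 pairs of 153 reactions, barriers move by 1.0 kcal/mol in the median, gaps by 0.3 kcal/mol, each taken without its sign; in eight of ten pairs the gap moves by 0.5 kcal/mol at most; 99 of the pairs have a gap that is called in the gas phase: in the conductor-like model of toluene the order is kept in 94 of these, turned round in none and too close to call in 5; the count takes in this pair too.

Where a further pair of the class comes in, the gap in the gas phase stands for the gap in the conductor-like model of toluene, give or take 0.5 kcal/mol in eight cases of ten; against a gap's 0.3 kcal/mol, a barrier's own median move is 1.0 kcal/mol: twice as much or more; what is counted is what the change of medium does to a pair's gap, not the error of the continuum model.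

With 0.1 kcal/mol, the move of this pair's gap lies within the allowance of 0.5 kcal/mol; the pair's order, called in the gas phase, comes too close to call in the conductor-like model of toluene.

How often such an estimate holds was counted on some computed cases of the class; for further cases it may hold less often.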